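`C[C@@:2]1([CH:8]=O)[CH:4]=[CH:6][CH:9]=[C:1]1CC#N>>C[C:2]1=[C:1](CC#N)[CH:9]=[CH:6][C@H:4]1[CH:8]=O`

`C[C@@:2]1([CH:8]=O)[CH:4]=[CH:6][CH:9]=[C:1]1Cl>>C[C:2]1=[C:1](Cl)[CH:9]=[CH:6][C@H:4]1[CH:8]=O`

The pair shown is made of two reactions of a single class: from left to right as drawn, a [1,5]-sigmatropic shift of an acyl group around a cyclopentadiene ring each time.

Common to the cyanomethyl member and the chloro member is a five-membered carbon ring of C1, C2, C4, C6 and C9, with a methyl group on C2 and a formyl group whose carbon is C8. On the left-hand side of each reaction, C2 is the saturated ring carbon and bears C8, and the ring double bonds are C4-C6 and C9-C1. On the right-hand side, C4 is the saturated ring carbon, bearing C8 and a hydrogen. The new bond C8-C4 forms and C8-C2 breaks, alike in both reactions. Within the ring, C2-C1 and C6-C9 each rise to a double bond, and C4-C6 and C9-C1 each drop to a single bond. The one group that is changed stands on C1: a cyanomethyl group in the cyanomethyl member, a chloro group in the chloro member. On the left-hand side, C1 is an end of the double bond C9-C1 and lies next to C2, the atom that holds C8. On the right-hand side, C1 is an end of the double bond C2-C1, with C2 between it and C4, the atom that now holds C8.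

The same structures, optimised at B3LYP-D3(BJ)/def2-SVP, are used for both kinds of energy, and the harmonic frequencies come from that level; two reaction energies within 1.0 kcal/mol of each other are too close to call; otherwise the more negative one is named as the lower; both reaction energies are defined alike: the difference between the reactant and the product, each at its lowest located minimum, with the left-hand side subtracted; what is compared throughout is the reaction energy at B3LYP-D3(BJ)/def2-SVP in the gas phase; a molecule's zero-point-corrected energy takes in, beside the electronic energy, the energy that its harmonic vibrations keep at absolute zero.

In electronic energy the cyanomethyl member shows a reaction energy of 0.1 kcal/mol, the chloro member one of -1.4 kcal/mol; the two differ by 1.5 kcal/mol, with the chloro member the lower.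

The cyanomethyl member has a reaction energy of -0.2 kcal/mol in the zero-point-corrected energy, the chloro member one of -1.7 kcal/mol: the chloro member is lower in reaction energy by 1.5 kcal/mol.

The difference, the chloro member's reaction energy less the cyanomethyl member's, is itself a reaction energy: that of a formal exchange, the chloro member's reaction run forwards and the cyanomethyl member's run backwards.

As the kind of energy changes, the cyanomethyl member's reaction energy shifts by -0.3 kcal/mol, the chloro member's by -0.3 kcal/mol: the difference stays at -1.5 kcal/mol, the same to the tenth.

In this class, where 126 pairs of 121 reactions are counted, a reaction energy shifts by 0.2 kcal/mol in the median, a difference by 0.1 kcal/mol (sizes only); eight in ten differences change by 0.2 kcal/mol at most; ranking is possible in electronic energy for 60 pairs: in the zero-point-corrected energy the ranking comes out the same in 56, opposite in none, too close to call in 4; this pair was itself counted.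

If the pair is a new one of this class, the difference in electronic energy is kept as the estimate in the zero-point-corrected energy, with 0.2 kcal/mol either way covering eight cases out of ten; in 56 of the 60 ranked pairs the lower member stays the same; one reaction energy alone shifts by 0.2 kcal/mol in the median, at least double the 0.1 kcal/mol of a difference; agreement between the two settings is counted; the accuracy of the harmonic treatment is a separate matter.

The rule holds exactly here: the difference is the same to the tenth at both settings; the ranking is the same both times: the chloro member lies lower in electronic energy and in the zero-point-corrected energy.

How often such an estimate holds was counted on some computed cases of the class; for further cases it may hold less often.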